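`C/[N:5]=[N+:8](\C)[N-:2]C(=O)C(F)(F)F.C[C:7]#[CH:6]`

Start with what sits on the reacting atoms as drawn. The three-nitrogen chain has a methyl group on N5 and a methyl group on the middle nitrogen N8, which carries the formal positive charge. The other end, N2, carries the formal negative charge and the trifluoroacetyl group. In the alkyne, C7 bears a methyl group, and C6 is the terminal carbon with its hydrogen. The reaction as drawn is `C/[N:5]=[N+:8](\C)[N-:2]C(=O)C(F)(F)F.C[C:7]#[CH:6]>>C[N:5]1[N:8](C)[N:2](C(=O)C(F)(F)F)[C:7](C)=[CH:6]1`.

The step drawn here, read from left to right, is a 1,3-dipolar cycloaddition of an azimine to an alkyne.

Reading across the arrow, N5 is joined to C6 and N2 to C7 in the product. Two bonds form, N5-C6 and N2-C7, and a ring of five atoms closes. N5-N8 drops to a single bond. C6-C7 is drawn triple on the left and double on the right.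

Anyone planning this reaction has two plain questions. How high is the barrier on the way to the ring? And how much does that number differ from one level of theory to another?

The saddle point and the minima on both sides were optimised at B3LYP-D3(BJ)/def2-SVP, and every other level here is a single point on those structures. Unless something else is named, an energy here is an electronic energy at B3LYP-D3(BJ)/def2-SVP in the gas phase, and a barrier is counted from the separated molecules. The step faces a barrier of 6.0 kcal/mol in electronic energy above the separated molecules at B3LYP-D3(BJ)/def2-SVP in the gas phase. The first single point gives a barrier of 11.5 kcal/mol in electronic energy above the separated molecules at M06-2X/6-311+G(d,p)//B3LYP-D3(BJ)/def2-SVP in the gas phase. With the other basis set for that method, the figure is a barrier of 14.2 kcal/mol in electronic energy above the separated molecules at M06-2X/def2-TZVP//B3LYP-D3(BJ)/def2-SVP in the gas phase. The next single point comes to a barrier of 12.9 kcal/mol in electronic energy above the separated molecules at ωB97X-D/6-311+G(d,p)//B3LYP-D3(BJ)/def2-SVP in the gas phase. The remaining one stands at a barrier of 5.2 kcal/mol in electronic energy above the separated molecules at PBE0-D3(BJ)/def2-SVP//B3LYP-D3(BJ)/def2-SVP in the gas phase.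

Now the energy of the whole step, from the two starting molecules to the ring. On the structures as optimised, the step has a reaction energy of -64.5 kcal/mol in electronic energy between the separate, relaxed molecules of the two sides at B3LYP-D3(BJ)/def2-SVP in the gas phase. The first single point puts down a reaction energy of -61.4 kcal/mol in electronic energy between the separate, relaxed molecules of the two sides at M06-2X/6-311+G(d,p)//B3LYP-D3(BJ)/def2-SVP in the gas phase. Its partner with the other basis set gives a reaction energy of -58.8 kcal/mol in electronic energy between the separate, relaxed molecules of the two sides at M06-2X/def2-TZVP//B3LYP-D3(BJ)/def2-SVP in the gas phase. The third single point has a reaction energy of -61.9 kcal/mol in electronic energy between the separate, relaxed molecules of the two sides at ωB97X-D/6-311+G(d,p)//B3LYP-D3(BJ)/def2-SVP in the gas phase. The fourth gives a reaction energy of -72.6 kcal/mol in electronic energy between the separate, relaxed molecules of the two sides at PBE0-D3(BJ)/def2-SVP//B3LYP-D3(BJ)/def2-SVP in the gas phase.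

How far does each barrier sit from the one at the level of the geometry? Take the levels in the same order. For the first, set against B3LYP-D3(BJ)/def2-SVP, M06-2X/6-311+G(d,p)//B3LYP-D3(BJ)/def2-SVP raises the barrier, counted from the separated molecules, by 5.5 kcal/mol, both in electronic energy in the gas phase. For the second, set against B3LYP-D3(BJ)/def2-SVP, M06-2X/def2-TZVP//B3LYP-D3(BJ)/def2-SVP raises the barrier, counted from the separated molecules, by 8.1 kcal/mol, both in electronic energy in the gas phase. For the third, set against B3LYP-D3(BJ)/def2-SVP, ωB97X-D/6-311+G(d,p)//B3LYP-D3(BJ)/def2-SVP raises the barrier, counted from the separated molecules, by 6.8 kcal/mol, both in electronic energy in the gas phase. For the fourth, set against B3LYP-D3(BJ)/def2-SVP, PBE0-D3(BJ)/def2-SVP//B3LYP-D3(BJ)/def2-SVP moves the barrier, counted from the separated molecules, by 0.8 kcal/mol, which counts as about the same, both in electronic energy in the gas phase.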